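Notes on this step, from the drawing: `C1C[C@H](OC(=O)C=1)C/[CH:6]=[CH:7]/C(=O)CCc1ccccc1.[CH:2]1=[CH:8]C[CH:4]=[CH:9]1.c1c(Nc2c(Nc3ccccc3)c(=O)c2=O)cccc1>>[CH:9]1[C@H:4]2C[C@@H:8]([CH:2]=1)[C@@H:6](C[C@@H]1CC=CC(=O)O1)[C@@H:7]2C(=O)CCc1ccccc1.c1cccc(c1)Nc1c(Nc2ccccc2)c(c1=O)=O`.

C7 carries the ketone carbonyl, and beyond that carbonyl the chain runs through two methylene groups to a phenyl ring. C6 carries a methylene group that links it to the ring of the substrate. That ring holds six atoms, with an ester group and its own carbon-carbon double bond, and it looks the same in the product. In the cyclopentadiene, one methylene group joins C8 and C4, with C2 and C9 between them. The diphenylsquaramide, two phenylamino groups on a four-membered ring with two carbonyl groups, is drawn unchanged on both sides.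

The reaction is a Diels-Alder reaction of an unsaturated carbonyl compound with a squaramide beside it.

C6-C8 forms and C7-C4 forms. C7-C6 falls to a single bond, C8-C2 becomes a single bond, C9-C4 becomes a single bond and C2-C9 turns into a double bond. OrbMol v2 (a neural network potential) provided both geometries and energies. The potential stands in for ωB97M-V/def2-TZVPD. A small network taught on related steps at the potential's target DFT level corrected both geometries and energies.

C6 and C7 carry different groups. Do the new bonds have equal length at the saddle point? C6-C8 at the transition state, 2.10 Å, is shorter than C7-C4, 2.36 Å.

How far has each bond changed? Here Wiberg bond orders are those of GFN2-xTB. The transition state has a bond order of 0.39 for C6-C8 at the transition state and a bond order of 0.23 for C7-C4. The alkene of the substrate shows a bond order of 1.43 for C7-C6. Around the cyclopentadiene ring there are a bond order of 1.42 for C8-C2, a bond order of 1.39 for C2-C9 and a bond order of 1.51 for C9-C4.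

Now the energies.

For these numbers, barriers count from the minimum at the start of the path, in gas-phase electronic energy; at the reactant end the molecules lie together as one complex.

What is the barrier? The calculation returns an activation barrier of 15.8 kcal/mol. And where does the step finish? Its balance is an energy of reaction of -22.9 kcal/mol from start to end of the path, with the products together as one complex. The barrier is counted from one arrangement and conformer of the partners, and a lower one is not ruled out. The drawing leaves out a hydrogen bond from a hydrogen on nitrogen of the diphenylsquaramide to a carbonyl oxygen (two bonds from C7), present at all three points. Not drawn is a hydrogen bond at all three points, from another hydrogen on nitrogen of the diphenylsquaramide to a carbonyl oxygen (two bonds from C7). The carbonyl group on the alkene lies away from the diene (exo), and the other approach is not told here.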